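In `CC/[CH:7]=[CH:2]/C=O.FC(F)(F)[C:8](=[O:6])[O:5][OH:4]>>CC[C@H:7]1[C@H:2](C=O)[O:4]1.FC(F)(F)[C:8]([OH:6])=[O:5]`, you have to make C7-O4, C2-O4 and H4-O6, and you have to break O4-H4 and O4-O5. As drawn, from left to right, this step is an epoxidation of an alkene by a peracid (the Prilezhaev reaction).

What are the two molecules? The one on the left is an open-chain aldehyde of five carbons with one carbon-carbon double bond, C7-C2, drawn trans. C7 carries an ethyl group and one hydrogen. C2 carries the formyl group and one hydrogen. The partner is the peracid of trifluoroacetic acid: a trifluoromethyl group stands on C8, C8 is double-bonded to O6 and single-bonded to O5, then O5 is joined to O4, and O4 is joined to H4.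

Which oxygen ends up on the alkene carbons? Read the labels: it is O4, the end of the peroxide chain, and it gives up both of its bonds, the one to O5 and the one to H4. Where does H4 land? On O6, the carbonyl oxygen of the peracid. C8-O6 drops to a single bond, and O5-C8 rises to a double bond. On the alkene side, C7-C2 drops to a single bond.

What do you have on the right? One product is an epoxide, a three-membered ring. Its ring atoms are C7, C2 and O4, with the ethyl group on C7 and the formyl group on C2. The other product is trifluoroacetic acid. At the saddle point of the calculation, the formyl group is s-trans to the C7-C2 double bond.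

The geometries come from B3LYP-D3(BJ)/def2-SVP; the barriers, electronic energies in the gas phase, count from the separated molecules. 9.0 kcal/mol at B3LYP-D3(BJ)/def2-SVP, 10.9 kcal/mol at B3LYP-D3(BJ)/def2-TZVP: this step's barrier moves by +1.9 kcal/mol between the two. Among the 176 steps of its class computed alike the median move is +1.9 kcal/mol; between +0.8 kcal/mol and +3.0 kcal/mol lie eight of ten: this step lies inside that span. Add the class's median to a barrier at B3LYP-D3(BJ)/def2-SVP: in eight of ten or more of these steps the sum lay within 1.1 kcal/mol of the barrier at B3LYP-D3(BJ)/def2-TZVP; on a next step of the class allow for as much. On this step itself 9.0 kcal/mol with the median added gives 10.9 kcal/mol, 0.0 kcal/mol from the 10.9 kcal/mol at B3LYP-D3(BJ)/def2-TZVP: within that allowance; with nothing added the two barriers lie 1.9 kcal/mol apart; this step is one of the 176 steps counted.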